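Three bonds are at stake in `[CH:8]#[CH:9].CC[S:4][OH:2]>>CC[S@:4]([CH:9]=[CH2:8])=[O:2]`: C8-H2 and C9-S4 form, and O2-H2 breaks. As drawn, from left to right, this step is a syn addition of a sulfenic acid to an alkyne over five centres, giving the vinyl sulfoxide. The alkyne is ethyne: C8 and C9 are joined by a triple bond, and each carries one hydrogen and no substituent. In the sulfenic acid, S4 carries an ethyl group and is singly bonded to O2, and O2 carries H2. In the product, C8 and C9 are joined by a double bond; C8 is a terminal methylene carbon, bearing the former H2 beside its own hydrogen, and C9 keeps one hydrogen and now bears S4. S4 carries the ethyl group, C9 and a doubly bonded O2, and it is drawn as a stereocentre of defined configuration. One level throughout, B3LYP-D3(BJ)/def2-SVP, gas phase, geometries and harmonic frequencies included; in this class two molecules meet at the saddle point; each barrier is taken from the separated molecules. No vibration is ever at rest; what all of them keep at absolute zero is the zero-point energy, and its change enters the barrier. This step has an electronic barrier of 7.7 kcal/mol; with zero-point energy it stands at 6.8 kcal/mol: a correction of -0.9 kcal/mol. The median of the corrections over 338 counted steps of this class is -1.3 kcal/mol; between -1.6 kcal/mol and -0.7 kcal/mol lie four of five; the step told here lies inside that range. The electronic barrier of a further step, lowered by 1.3 kcal/mol, estimates the barrier with zero-point energy; the margin, 0.6 kcal/mol, was enough for at least four in five counted steps. For this step the median correction gives 6.4 kcal/mol, the computed barrier 6.8 kcal/mol: a gap of 0.4 kcal/mol, inside the margin.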